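The bond to be made in `C[C:4](/[CH:1]=[C:7](/c1ccc([N+](=O)[O-])cc1)[CH:2]=[CH2:5])=[C:9]=O>>C[C:4]1=[CH:1][C:7](c2ccc([N+](=O)[O-])cc2)=[CH:2][CH2:5][C:9]1=O` is C9-C5, and no bond is drawn as broken outright.

As drawn, from left to right, this step is a six-electron ring closure of a dienylketene to a cyclohexa-2,4-dienone.

What stands on the left? The molecule is an open chain of six carbons, with a ketene at one end and a methylene at the other. C9 carries the oxygen and is doubly bonded to C4. C4 also bears a methyl group and is singly bonded to C1. C1, with one hydrogen, is doubly bonded to C7. C7 bears a para-nitrophenyl group and is singly bonded to C2. C2, with one hydrogen, is doubly bonded to C5, the methylene end with its two hydrogens.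

What does the new bond join? One partner is C9, the central carbon of the ketene, and the other is C5. C9-C5 closes the ring between the two ends of the chain.

What stands on the right? The molecule is a ketone with a six-membered ring, and all six ring atoms are carbon. C9 is the carbonyl carbon, with C4 and C5 as its neighbours in the ring. The methyl group on C4 stands next to the carbonyl carbon, and C7, with the para-nitrophenyl group, lies opposite it across the ring.

Which bonds of the chain change their drawn order? C9-C4 drops to a single bond, C4-C1 rises to a double bond, C1-C7 drops to a single bond, C7-C2 rises to a double bond, and C2-C5 drops to a single bond.

The two levels differ in how the energy is computed, not in the structures: the geometries are those of B3LYP-D3(BJ)/def2-SVP; by reaction energy is meant the difference between the minima at the two ends of the path; the energies are electronic, in the gas phase.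

For this step the calculation gives a reaction energy of -32.2 kcal/mol at B3LYP-D3(BJ)/def2-SVP and of -29.2 kcal/mol at B3LYP-D3(BJ)/def2-TZVP, a shift of +3.0 kcal/mol.

For this class (67 counted steps), the median shift is +2.7 kcal/mol and eight of ten fall between +2.2 kcal/mol and +3.1 kcal/mol; this step is among those counted and lies inside that span.

For a further step of this class, add 2.7 kcal/mol to its reaction energy at B3LYP-D3(BJ)/def2-SVP to estimate the one at B3LYP-D3(BJ)/def2-TZVP, usually to within 0.5 kcal/mol, as far as that span reaches from the median; the margin tells how well the one level can stand in for the other in this class, not how accurate either is.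

This step by the rule: -32.2 kcal/mol plus 2.7 kcal/mol comes to -29.5 kcal/mol; the value computed at B3LYP-D3(BJ)/def2-TZVP is -29.2 kcal/mol, a gap of 0.3 kcal/mol, inside the margin.

How often such an estimate holds was counted on some computed cases of the class; for further cases it may hold less often.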